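Take the reaction as drawn and look at which groups sit on the reacting atoms: `C/C(Br)=[C:7]1/[CH2:5][C:3](=O)[O:4]1>>CC(Br)=[C:7]=[O:4].O=[C:3]=[CH2:5]`. As drawn, from left to right, this step is a [2+2] cycloreversion of a 4-alkylidene beta-lactone to two ketenes. What do you have on the left? One molecule, holding a four-membered ring. The members of that ring are C3, O4, C7 and C5. C3 is a carbonyl carbon: it bears an oxygen outside the ring by a double bond, and it is joined to O4 and to C5. O4 is the ring oxygen, bonded to C3 and to C7, and with the carbonyl group at C3 it makes the ring a cyclic ester. C5 is a methylene group, with two hydrogens, and it links C3 to C7. And C7? It carries no hydrogen. Outside the ring it has a double bond to a further carbon, and that carbon bears a bromine atom and a methyl group.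

Which bonds change? Two ring bonds break, C5-C7 and C3-O4, and they stand opposite each other in the ring. The two remaining ring bonds stay in place. C5-C3 rises to a double bond, and O4-C7 rises to a double bond.

What do you have on the right? Two molecules, each a ketene, and neither holds a ring. C3 now bears two double bonds, one to its carbonyl oxygen and a new one to C5, which keeps its two hydrogens: that is `C=C=O`. C7 also bears two double bonds, a new one to O4 and the one to the carbon with the bromine atom and the methyl group: that is `CC(Br)=C=O`.

In this class one molecule passes through the saddle point; level, geometries and harmonic frequencies: B3LYP-D3(BJ)/def2-SVP, gas phase; both barriers count from the reactant at its lowest located minimum. Vibrations keep half a quantum each even at absolute zero: the zero-point energy; its change on the way to the saddle point goes into the barrier. 47.2 kcal/mol in electronic energy, 44.5 kcal/mol with zero-point energy: a correction of -2.7 kcal/mol. Four in five of 55 counted reactions of the class show a correction from -3.1 kcal/mol to -2.6 kcal/mol, median -2.8 kcal/mol. A margin of 0.3 kcal/mol around the electronic barrier less 2.8 kcal/mol took in at least four in five of these reactions: keep it for a further reaction. Here: 44.4 kcal/mol with the median correction, 44.5 kcal/mol by the calculation: 0.1 kcal/mol apart, inside the margin.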